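Start at the reactant end of the path, with the ylide as drawn, `CC[S@+:2]([CH2:5][CH3:4])[CH-:7]c1c(F)c(F)c(F)c(F)c1F`, where all its bonds still stand. Sulfur S2 carries the positive charge and holds three carbons. One belongs to an ethyl group that the reaction leaves alone. The second is C5, the inner carbon of another ethyl group, whose outer carbon C4 carries H4 among its hydrogens. The third is C7, which carries the negative charge, one hydrogen and a benzene ring with five fluorine atoms. C7 and H4 belong to the same molecule, linked through S2, C5 and C4.

The step as drawn is `CC[S@+:2]([CH2:5][CH3:4])[CH-:7]c1c(F)c(F)c(F)c(F)c1F>>[CH2:4]=[CH2:5].CC[S:2][CH2:7]c1c(F)c(F)c(F)c(F)c1F`. As drawn, from left to right, this step is an alpha',beta elimination of a free sulfonium ylide over five centres, the ylide carbon taking the beta hydrogen, giving an alkene and a sulfide.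

Reading the two sides against each other, H4 leaves C4 and ends on C7: H4-C7 forms and H4-C4 breaks. C5-S2 breaks as well, which hands back the sulfide `CCSCc1c(F)c(F)c(F)c(F)c1F`, and C4-C5 rises to a double bond in the alkene `C=C`.

What a chemist handling this ylide wants from the calculation is the height of the climb and the way the bonds to H4 move. In what follows, the level is B3LYP-D3(BJ)/def2-SVP in the gas phase and the energies are given in electronic energy, unless something else is named; a barrier is counted from the minimum at the reactant end of the path. Bond orders are Wiberg bond orders in the IAO basis.

Where on the way does the transition state lie? The transition state comes at 47% of the stretch of the path in which the bonds change. The three bonds to watch at that top are H4-C7, H4-C4 and C5-S2. 47% into the stretch of the path in which the bonds change, the electronic energy at B3LYP-D3(BJ)/def2-SVP in the gas phase stands at 13.8 kcal/mol above the minimum at the reactant end of the path; H4-C7 is 1.59 Å long (bond order 0.31), H4-C4 is 1.26 Å long (0.61), C5-S2 is 2.43 Å long (0.39).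

How far have the bond changes come at the transition state? Judged by how far the bond changes have come at the transition state, 40% on average (under 40% early, over 60% late), the transition state is central; the per cent of the stretch says where it lies on the way, which is another measure.

The price of the step is a barrier of 13.8 kcal/mol in electronic energy above the minimum at the reactant end of the path at B3LYP-D3(BJ)/def2-SVP in the gas phase. Beside it stands a barrier of 23.1 kcal/mol in electronic energy above the minimum at the reactant end of the path at ωB97M-V/def2-TZVP//B3LYP-D3(BJ)/def2-SVP in the gas phase.

Next come H4-C4 and H4-C7, the two bonds that share the one hydrogen on the move. Do they change together or one after the other? Along the path H4-C4 and H4-C7 change together. And how do the two compare at the transition state? H4-C4 and H4-C7 are about equally far along at the transition state. Along the path the bonds change in one stage.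

On the other side of the top, look again at H4 on C7 and at the gap between C5 and S2. 99% into the stretch of the path in which the bonds change, the electronic energy at B3LYP-D3(BJ)/def2-SVP in the gas phase stands at 13.5 kcal/mol below the minimum at the reactant end of the path; H4-C7 is 1.11 Å long (bond order 0.89), H4-C4 is 2.12 Å long (0.04), C5-S2 is 2.86 Å long (0.06). At 99% of that stretch the path is not yet at its end: the energy there lies 8.2 kcal/mol above the minimum at the product end of the path. The step has a -21.7 kcal/mol reaction energy in electronic energy between the minima at the two ends of the path at B3LYP-D3(BJ)/def2-SVP in the gas phase.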